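The forecaster thought first of the price when it saw `[CH3:6][OH:7].Fc1ccccc1[N:2]=[CH2:4]>>[CH2:6]=[O:7].Fc1ccccc1[NH:2][CH3:4]`: a carbon-hydrogen bond and an oxygen-hydrogen bond would have to weaken at once while their replacements were only partly made. As drawn, from left to right, this step is an uncatalysed transfer of two hydrogens from an alcohol to an imine. Partner A is `[CH3:6][OH:7]`, which bears H7, H6, C6 and O7, and partner B is `[CH2:4]=[N:2]c1ccccc1F`, which bears N2 and C4. In the drawing, H6-C4 and H7-N2 form while H6-C6 and O7-H7 break. C6-O7 rises to a double bond and C4-N2 drops to a single bond.

The forecaster reasoned that C6 would have no alkyl substituent to stabilise the developing carbonyl character, and it expected a demanding barrier for that reason. It reasoned that the aryl group on N2 would make protonating N2 slightly dearer. The forecaster thought a weak contact from the hydroxyl hydrogen to the ortho fluorine would stabilise the complex a little and add slightly to the barrier. The forecaster expected the step to be near thermoneutral, and it concluded that the transition state would be central. The forecaster reasoned that the oxygen-hydrogen bond would be polar and that N2 would be a willing acceptor, so H7-N2 should be fairly short. The forecaster expected H6-C4 to stay longer, because C4 would still carry some double-bond character.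

What has to be known first is whether anything stops along the way between the partners and the products. The path runs in one stage. How high is the pass? Any answer needs a convention: energies are given in electronic energy at ωB97M-V/def2-TZVP//B3LYP-D3(BJ)/def2-SVP in the gas phase, unless something else is named, and a barrier is counted from the complex of the two partners. And how much does the answer depend on the method? The barrier in electronic energy above the complex of the two partners in the gas phase, always with the saddle point and the minima on both sides as optimised at B3LYP-D3(BJ)/def2-SVP, comes to 29.6 kcal/mol at B3LYP-D3(BJ)/def2-SVP, 31.0 kcal/mol at B3LYP-D3(BJ)/def2-TZVP, 35.2 kcal/mol at M06-2X/6-311+G(d,p), 27.3 kcal/mol at PBE0-D3(BJ)/def2-SVP and 35.1 kcal/mol at ωB97M-V/def2-TZVP. The blind forecast of 37.0 kcal/mol for the barrier in electronic energy above the complex of the two partners at ωB97M-V/def2-TZVP//B3LYP-D3(BJ)/def2-SVP in the gas phase lies 1.9 kcal/mol over the calculated value and counts as a hit.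

Which partner pays for the deformation? The electronic distortion energy of partner B at B3LYP-D3(BJ)/def2-SVP in the gas phase, 7.8 kcal/mol, is smaller than that of partner A, 56.4 kcal/mol. Against that stands an electronic interaction energy of -47.3 kcal/mol between the two distorted partners at the transition state at B3LYP-D3(BJ)/def2-SVP in the gas phase. And which pairing of frontier orbitals lies closer in energy? The gap from the HOMO of partner B to the LUMO of partner A at B3LYP-D3(BJ)/def2-SVP, 7.9 eV, is larger than the gap from the HOMO of partner A to the LUMO of partner B at B3LYP-D3(BJ)/def2-SVP, 5.9 eV. What separates the two ends of the path? The calculation has a -3.9 kcal/mol reaction energy in electronic energy between the minima at the two ends of the path at ωB97M-V/def2-TZVP//B3LYP-D3(BJ)/def2-SVP in the gas phase. At this level and between these minima, the step is somewhat more downhill than the forecaster's guess of near thermoneutral.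

Now the geometry, where a distance means something only beside its yardstick. The product end of the path supplies that yardstick, an H6-C4 distance of 1.10 Å at the product end of the path, and the optimised saddle point has an H6-C4 distance of 1.51 Å at the transition state. The forecast of 1.45 Å for H6-C4 is 0.06 Å shorter than the calculated value and counts as a hit. The other forming bond ends at an H7-N2 distance of 1.02 Å at the product end of the path and stands at an H7-N2 distance of 1.16 Å at the transition state in the saddle point. The forecast of 1.30 Å for H7-N2 is 0.14 Å longer than the calculated value. What of the bonds being given up? The path starts with an H6-C6 distance of 1.11 Å at the reactant end of the path and an O7-H7 distance of 0.98 Å. At the saddle point the same two stand at an H6-C6 distance of 1.28 Å at the transition state and an O7-H7 distance of 1.33 Å.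

Distances alone leave open how far each bond has come, and a bond order needs its definition: the charges are IAO charges and the bond orders are of Wiberg's kind, in the IAO basis, at B3LYP-D3(BJ)/def2-SVP. The bond order of H6-C4 at the transition state, 0.35, is smaller than that of H7-N2, 0.57, and the bond order of O7-H7 at the transition state, 0.32, is smaller than that of H6-C6, 0.59. H6-C4 has made 36% of its change in bond order at the transition state, and H7-N2 has made 61% of its change in bond order. H6-C6 has made 38% of its change in bond order, and O7-H7 has made 61% of its change in bond order. Over all four, the four forming and breaking bonds have made 49% of their change in bond order on average, with a synchronicity of 0.84 at the transition state. The blind forecast that the transition state would be central holds: this is a central transition state.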